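Which bonds have to be made and which have to be broken in `c1cncc(/[CH:8]=[CH:1]\[CH2:5][SiH3:6])c1>>c1cncc([C@@H:8]([SiH3:6])[CH:1]=[CH2:5])c1`?

Si6-C8 has to be made, and Si6-C5 has to be broken. The step drawn here, read from left to right, is a 1,3-silyl shift of an allylsilane.

Start with the reactant, `c1cncc(/[CH:8]=[CH:1]\[CH2:5][SiH3:6])c1`. It is a chain of three carbons, C8, C1 and C5, attached to a pyridine ring. The ring has six atoms, one of them nitrogen, and the chain is attached at the ring carbon meta to that nitrogen. C8 is the attachment atom: it bears the ring, one hydrogen and a double bond to C1. C1 bears one hydrogen and is joined to C5 by a single bond. The double bond is drawn Z, with the ring on C8 and C5 on C1 on the same side. C5 is a methylene carbon, and it bears the silyl group. The silicon of that group, Si6, carries three hydrogens and is joined to the carbon skeleton through C5 alone.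

Two further bonds change in the same step: C5-C1 rises to a double bond, and C1-C8 drops to a single bond. No bond of the pyridine ring changes, and the hydrogens on Si6 stay on Si6.

In the product, `c1cncc([C@@H:8]([SiH3:6])[CH:1]=[CH2:5])c1`, the new bonds are Si6-C8 and the double bond C5-C1. C8 now bears the ring, one hydrogen, the silyl group and C1. These are four different groups, so C8 is a stereocentre, and it is drawn as one enantiomer. C5 is now a terminal methylene end.

Electronic energies in the gas phase, barriers from the reactant at its lowest located minimum; both levels on geometries from B3LYP-D3(BJ)/def2-SVP. This step's barrier is 48.7 kcal/mol at B3LYP-D3(BJ)/def2-SVP and 47.3 kcal/mol at B3LYP-D3(BJ)/def2-TZVP: it moves by -1.4 kcal/mol. For that change the class's median is -1.3 kcal/mol over 138 steps computed alike; eight of ten lie between -1.6 kcal/mol and -0.9 kcal/mol; this step lies inside that span. For a next step of this class computed alike: add the class's median to the barrier at B3LYP-D3(BJ)/def2-SVP and allow for 0.4 kcal/mol: in eight of ten or more of these steps the sum lay that near the barrier at B3LYP-D3(BJ)/def2-TZVP. This step's own sum, 47.4 kcal/mol, misses its barrier at B3LYP-D3(BJ)/def2-TZVP by 0.1 kcal/mol: within the allowance; without the median added the miss is 1.4 kcal/mol; this step is one of the 138 steps counted.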